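`COCc1ccc[n:7]c1.C=C[CH2:5][Cl:3]`

I read the drawing before anything else. N7 is the ring nitrogen of a six-membered ring, and it bears no substituent. One ring carbon stands between N7 and the carbon that carries the methoxymethyl group. C5 is a methylene carbon. It carries Cl3 on one side and a vinyl group on the other. The step as drawn is `COCc1ccc[n:7]c1.C=C[CH2:5][Cl:3]>>C=C[CH2:5][n+:7]1cccc(COC)c1.[Cl-:3]`. I count two bonds that change. N7-C5 forms and C5-Cl3 breaks. N7 ends with a formal positive charge, and Cl3 ends as chloride. The ring keeps its six atoms, and the methoxymethyl group stays as it was.

The step drawn here, read from left to right, is a Menshutkin-type alkylation of an azine at nitrogen by an alkyl halide.

From these structures one would expect N7 to attack C5 from the back and push out chloride. The forecaster reasoned that the methoxymethyl group should hardly touch the nucleophilicity of the nitrogen. It reasoned that the ring should behave much like plain pyridine. The forecaster argued that the vinyl group should ease the climb by spreading positive charge into the double bond. The forecaster judged the barrier from these points and from a neutral nucleophile meeting chloride as the leaving group. The forecaster reasoned that charge separation must build up along the way, so the transition state should be central. The forecaster assumed that neither bond should lead in such a displacement. It expected the two bonds to change together, in one stage through a single transition state.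

Now I walk the path myself. What follows is electronic energy at B3LYP-D3(BJ)/ma-def2-SVP (with p functions on hydrogen) in a conductor-like polarizable continuum model of acetonitrile wherever nothing else is named, with each barrier counted from the complex of the two partners; the geometries were optimised in that medium too. Bond orders are Wiberg bond orders in the IAO basis.

I watch N7, C5 and Cl3. 3% into the stretch of the path in which the bonds change, the electronic energy at B3LYP-D3(BJ)/ma-def2-SVP (with p functions on hydrogen) in a conductor-like polarizable continuum model of acetonitrile stands at 5.8 kcal/mol above the complex of the two partners; N7-C5 is 2.68 Å long (bond order 0.04), C5-Cl3 is 1.94 Å long (0.84).

Where does the transition state lie? The transition state comes at 40% of the stretch of the path in which the bonds change.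

The climb to that saddle is a 12.2 kcal/mol barrier in electronic energy above the complex of the two partners at B3LYP-D3(BJ)/ma-def2-SVP (with p functions on hydrogen) in a conductor-like polarizable continuum model of acetonitrile. Beside it stands a 20.5 kcal/mol barrier in electronic energy above the complex of the two partners at ωB97M-V/def2-TZVP//B3LYP-D3(BJ)/ma-def2-SVP (with p functions on hydrogen) in a conductor-like polarizable continuum model of acetonitrile.

On the height: the blind forecast of 22.0 kcal/mol for the barrier in electronic energy above the complex of the two partners at B3LYP-D3(BJ)/ma-def2-SVP (with p functions on hydrogen) in a conductor-like polarizable continuum model of acetonitrile lies 9.8 kcal/mol over the calculated value.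

I look at the saddle itself. C5-Cl3 is further along than N7-C5 at the transition state. The blind forecast that the transition state would be central does not hold: judged by how far the bond changes have come, the transition state is early.

Do N7-C5 and C5-Cl3 change together or one after the other? The forecast that the two bonds would change together along the path does not hold: along the path C5-Cl3 changes before N7-C5.

I take the two bonds one at a time. C5-Cl3 is half changed at 37% of the stretch of the path in which the bonds change, and N7-C5 is half changed at 61% of that stretch.

How many stages does the path have? The blind forecast that the path would run in one stage holds: the path runs in one stage.

I go on along the path and watch N7, C5 and Cl3 again. 95% into the stretch of the path in which the bonds change, the electronic energy at B3LYP-D3(BJ)/ma-def2-SVP (with p functions on hydrogen) in a conductor-like polarizable continuum model of acetonitrile stands at 7.9 kcal/mol below the complex of the two partners; N7-C5 is 1.67 Å long (bond order 0.81), C5-Cl3 is 2.98 Å long (0.03).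

The point at 95% of that stretch is not the path's end: its energy stands 14.0 kcal/mol above the minimum at the product end of the path.

The calculation gives a reaction energy in electronic energy between the minima at the two ends of the path at B3LYP-D3(BJ)/ma-def2-SVP (with p functions on hydrogen) in a conductor-like polarizable continuum model of acetonitrile that comes to -21.9 kcal/mol. B3LYP-D3(BJ)/ma-def2-SVP puts this step's reaction energy too low: on the same geometries ωB97M-V/def2-TZVP gives -14.5 kcal/mol.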